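At the reactant end of the path a chemist has two molecules to look at: the ring `c1cnncn1` and the alkene `C=C[N+](=O)[O-]`, which carries a nitro group. Written out with its atom labels, the step is `[cH:3]1[cH:8][n:4][n:10][cH:6][n:1]1.O=[N+]([O-])[CH:2]=[CH2:9]>>O=[N+]([O-])[C@@H:2]1[C@@H:8]2[CH:3]=[N:1][C@@H:6]([N:10]=[N:4]2)[CH2:9]1`.

As drawn, from left to right, this step is a Diels-Alder reaction of an azine with an alkene.

The ring has six atoms, three of them nitrogen. Walking round it from C3, one meets C8, then N4, N10, C6 and N1, and N1 is bonded back to C3. C3, C8 and C6 carry one hydrogen each; N1, N4 and N10 carry none. C8 and C6 are linked through C3 and N1 on one route round the ring and through N4 and N10 on the other. On the alkene, C2 holds the nitro group and carries one hydrogen, and C9 is the methylene end.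

Two bonds form: C8-C2 and C6-C9. Drawn out, this makes C2 and C9 a two-atom bridge between C8 and C6, and the nitro group stays on C2. In the product, C8 has four single bonds, to C3, N4, C2 and its hydrogen, and C6 has four single bonds, to N1, N10, C9 and its hydrogen. C2-C9 drops to a single bond. N4-N10 rises to a double bond, and C3-N1 rises to a double bond as well. C3-C8, C8-N4, N10-C6 and C6-N1 each drop to a single bond.

Here, energies are given in electronic energy at B3LYP-D3(BJ)/def2-SVP in the gas phase, unless something else is named, and a barrier is counted from the complex of the two partners. The bond orders are of Wiberg's kind, in the IAO basis.

How far apart are C8 and C2, and C6 and C9, at the near end of the stretch in which the bonds change? 2% into the stretch of the path in which the bonds change, the electronic energy at B3LYP-D3(BJ)/def2-SVP in the gas phase stands at 7.5 kcal/mol above the complex of the two partners; C8-C2 is 2.67 Å long (bond order 0.05), C6-C9 is 2.58 Å long (0.06).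

Where does the transition state lie? The transition state lies at 53% of the stretch of the path in which the bonds change.

How far have the bond changes come there? Judged by how far the bond changes have come at the transition state, 42% on average (under 40% early, over 60% late), the transition state is central; the per cent of the stretch says where it lies on the way, which is another measure.

How high does the transition state stand? The calculation gives a barrier in electronic energy above the complex of the two partners at B3LYP-D3(BJ)/def2-SVP in the gas phase that comes to 21.8 kcal/mol. Right beside it stands a barrier in electronic energy above the complex of the two partners at ωB97M-V/def2-TZVP//B3LYP-D3(BJ)/def2-SVP in the gas phase that comes to 23.8 kcal/mol.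

Along the path the bonds change in one stage.

C8-C2 and C6-C9 are again the bonds to look at, now toward the other end of the stretch. 95% into the stretch of the path in which the bonds change, the electronic energy at B3LYP-D3(BJ)/def2-SVP in the gas phase stands at 2.3 kcal/mol below the complex of the two partners; C8-C2 is 1.74 Å long (bond order 0.84), C6-C9 is 1.64 Å long (0.89).

The point at 95% of that stretch is not the path's end: its energy stands 6.8 kcal/mol above the minimum at the product end of the path. The step as a whole has a reaction energy of -9.1 kcal/mol in electronic energy between the minima at the two ends of the path at B3LYP-D3(BJ)/def2-SVP in the gas phase.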